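The forecaster could see the structures and the list of bonds that change, and it could see no number of any calculation. The reaction as drawn is `N[CH2:4][CH2:6][OH:9].C[C:5](C)=[NH:8]>>[O:9]=[CH2:6].C[C:5](C)([NH2:8])[CH2:4]N`. Partner A is `N[CH2:4][CH2:6][OH:9]`, which bears H9, C4, C6 and O9, and partner B is `C[C:5](C)=[NH:8]`, which bears C5 and N8.

Read from the drawing alone, H9 moves from O9 to N8, and C4 moves from C6 to C5. Two bonds form, C4-C5 and N8-H9, and two break, C6-C4 and O9-H9. In the same step C6-O9 rises to a double bond and C5-N8 drops to a single bond. The reacting atoms make up a ring of six atoms at the transition state. C4 carries the amino group and C5 carries two methyl groups.

What might the structures say about the climb? The forecaster reasoned that attack of C4 on C5 would be slow with two methyl groups on that carbon. It judged the new carbonyl group at C6 and O9 a strong driving force, but it reasoned that breaking an unactivated carbon-carbon single bond inside the ring would still be costly. From these points the forecaster inferred a figure for the barrier.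

What might they say about the saddle point? The forecaster pictured a fairly linear hydrogen transfer across the ring. It expected H9 to sit roughly midway between O9 and N8 and a little closer to O9. It expected the hydrogen shift and the carbon-carbon changes all to be partly advanced and none to be nearly complete. It concluded that the transition state should be central.

How high is the climb? Energies are given in electronic energy at ωB97M-V/def2-TZVP//B3LYP-D3(BJ)/def2-SVP in the gas phase, unless something else is named, and a barrier is counted from the separated molecules. Setting the two sides of the reaction against each other, the calculation arrives at a reaction energy of 3.7 kcal/mol in electronic energy between the separate, relaxed molecules of the two sides at ωB97M-V/def2-TZVP//B3LYP-D3(BJ)/def2-SVP in the gas phase. For the climb itself, with the saddle point and the minima on both sides kept as optimised at B3LYP-D3(BJ)/def2-SVP, the barrier in electronic energy above the separated molecules in the gas phase comes to 57.0 kcal/mol at B3LYP-D3(BJ)/def2-SVP, 68.0 kcal/mol at M06-2X/def2-TZVP and 68.7 kcal/mol at ωB97M-V/def2-TZVP. The blind forecast of 42.0 kcal/mol for the barrier in electronic energy above the separated molecules at ωB97M-V/def2-TZVP//B3LYP-D3(BJ)/def2-SVP in the gas phase lies 26.7 kcal/mol under the calculated value.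

Where does H9 stand at the top of that climb? On the oxygen side, the calculation has an O9-H9 distance of 0.98 Å at the reactant end of the path and an O9-H9 distance of 1.58 Å at the transition state. The forecast of 1.18 Å for O9-H9 is 0.40 Å shorter than the calculated value. Toward N8, the optimised structures have an N8-H9 distance of 1.02 Å at the product end of the path and an N8-H9 distance of 1.06 Å at the transition state. The forecast of 1.25 Å for N8-H9 is 0.19 Å longer than the calculated value.

And the two carbon-carbon distances? For the bond on the side of partner A, the path has a C6-C4 distance of 1.53 Å at the reactant end of the path and a C6-C4 distance of 2.22 Å at the transition state. Between the partners, the computed structures have a C4-C5 distance of 1.55 Å at the product end of the path and a C4-C5 distance of 2.49 Å at the transition state.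

Which atoms move in crossing the saddle point? The structure there has a single imaginary frequency of 490i cm-1. C6-C4 makes up 35% of the stretching of the four forming and breaking bonds in the imaginary mode, and O9-H9 makes up 33% of the stretching of the four forming and breaking bonds in the imaginary mode. The remaining two bonds complete the count: C4-C5 makes up 29% of the stretching of the four forming and breaking bonds in the imaginary mode, and N8-H9 makes up 3% of the stretching of the four forming and breaking bonds in the imaginary mode.

The last question concerns the state of the bonds at the saddle point. By bond order is meant the Wiberg bond order in the IAO basis, by charge the IAO charge, at B3LYP-D3(BJ)/def2-SVP. Between the partners, partner A has taken up 0.16 e of charge at the transition state, and partner B has given up 0.16 e of charge at the transition state. The two bonds drawn with a change of order stand at a C6-O9 bond order of 1.57 at the transition state and a C5-N8 bond order of 1.42. Of the two bonds at H9, O9-H9 stands at 81% of its change in bond order, and N8-H9 stands at 77% of its change in bond order. Of the two carbon-carbon bonds, C6-C4 stands at 60% of its change in bond order, and C4-C5 stands at 30% of its change in bond order. For the ring as a whole, the four forming and breaking bonds have made 62% of their change in bond order on average. The blind forecast that the transition state would be central does not hold: this is a late transition state.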